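Take the step as drawn: `C[C:8]#[N+:9][S-:1].COC[C:6]#[N:7]>>COC[c:6]1[s:1][n:9][c:8](C)[n:7]1`. The step drawn here, read from left to right, is a 1,3-dipolar cycloaddition of a nitrile sulfide to a nitrile. What sits on the reacting atoms? In the nitrile sulfide, C8 carries a methyl group, and N9, with its positive formal charge, stands between C8 and S1, which bears the negative formal charge. In the partner, methoxyacetonitrile, C6 carries a methoxymethyl group, and N7 is the terminal nitrogen of the cyano group. What do you get on the right? The product is a neutral thiadiazole, a five-membered ring running S1, N9, C8, N7, C6, with the methyl group on C8 and the methoxymethyl group on C6. Which bonds are new? There are two: C8-N7 forms, and S1-C6 forms and closes the ring. Which are gone? None is broken outright: C8-N9 and N7-C6, both triple on the left, stand as ring bonds on the right. Electronic energies in the gas phase are used throughout; each reaction energy is taken between the separate, relaxed molecules of the two sides; one set of geometries, optimised at B3LYP-D3(BJ)/def2-SVP, serves both levels. For this step the calculation gives a reaction energy of -52.4 kcal/mol at M06-2X/def2-TZVP and of -57.8 kcal/mol at ωB97M-V/def2-TZVP: a shift of -5.4 kcal/mol. For this class (61 counted steps), shifts run from -5.6 kcal/mol to -4.2 kcal/mol in eight cases of ten, with a median of -5.0 kcal/mol; this step, one of those counted, lies inside that span. For a further step in this class, take 5.0 kcal/mol off its reaction energy at M06-2X/def2-TZVP to estimate the one at ωB97M-V/def2-TZVP, usually to within 0.8 kcal/mol, as far as that span reaches from the median; that margin is on the change of level alone. Applied to this step, the rule turns -52.4 kcal/mol into -57.4 kcal/mol (less 5.0 kcal/mol), where ωB97M-V/def2-TZVP gives -57.8 kcal/mol, a gap of 0.4 kcal/mol, inside the margin.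

How often such an estimate holds was counted on some computed cases of the class; for further cases it may hold less often.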